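As drawn in `O[CH3:7].C[C:6](C)(C)[CH:3]=O>>C[CH:6](C)C.O=[CH:3][CH2:7]O`, the methanol carbon C7 bears a hydroxyl group and three hydrogens, one of them H7. In pivalaldehyde, the formyl carbon C3 bears the carbonyl oxygen and one hydrogen, and its neighbour C6 is the central carbon of a tert-butyl group, with three methyl groups on it. What changes in this step is this: a carbon-carbon bond forms, a carbon-hydrogen bond forms, a carbon-carbon bond breaks and a carbon-hydrogen bond breaks; the class of this step holds steps that start from two molecules, taken from a public data set and computed anew, that share one pattern of such changes with it. Of a structure only the changing bonds, and which of them have an atom in common, decide on membership; 10 non-hydrogen atoms is the largest member's size. Each molecule gives up one bond in this step. In methanol the C7-H7 bond breaks, and in pivalaldehyde the C6-C3 bond breaks, which parts the formyl carbon from the tert-butyl group. Two new bonds join the fragments across the molecules: the C6-H7 bond forms between the tert-butyl carbon and the hydrogen from methanol, and the C3-C7 bond forms between the formyl carbon and the methanol carbon. The reacting atoms are C3, C6, C7 and H7, three carbons and one hydrogen, and at the saddle point they form a ring of four atoms. The products are isobutane, whose C6 now bears the former H7 beside the three methyl groups, and glycolaldehyde, whose new C3-C7 bond links a formyl group to a methylene carbon bearing the hydroxyl group. Geometries from B3LYP-D3(BJ)/def2-SVP; on them electronic energies in the gas phase, barriers from the separated molecules. At B3LYP/def2-SVP this step's barrier is 73.6 kcal/mol, at B3LYP-D3(BJ)/def2-SVP 68.5 kcal/mol: a move by -5.1 kcal/mol. Over 86 steps of the class, computed alike, that change has a median of -5.7 kcal/mol; its middle eight tenths run from -6.9 kcal/mol to -4.4 kcal/mol: this step lies inside that span. For a next step of this class computed alike, add the class's median to its barrier at B3LYP/def2-SVP and allow 1.3 kcal/mol either way for the barrier at B3LYP-D3(BJ)/def2-SVP: the sum lay that near in eight of ten or more of the steps counted. With nothing added this step's barrier at B3LYP/def2-SVP lies 5.1 kcal/mol from the one at B3LYP-D3(BJ)/def2-SVP; the class's median brings it to 67.9 kcal/mol, which is 0.6 kcal/mol off: within the allowance. The 86 steps counted include this step.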